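Only the structures, the bonds that change and the setting of the calculation lay before the forecaster, and no number of any kind. The reaction as drawn is `FC(CO[C@]([NH2+:6]CCC)([C@H]1NCCN(C1)CCCCc1nnn[nH]1)[O-:9])(F)F.c1cc[c:1]([nH:10]c1)=[O:5]>>C1N(CCCCc2nnn[nH]2)CCN[C@@H]1[C@]([NH:6]CCC)([OH:9])OCC(F)(F)F.c1cc[n:10][c:1]([OH:5])c1`. The change drawn is a proton relay by way of 2-pyridone which converts a zwitterionic tetrahedral adduct into the neutral form.

What can be read off the drawing? On the left, N6 bears H6 and a positive charge, O9 bears a negative charge, and the pyridone holds H10 on N10 and O5 on C1. On the right, N6 is neutral, the former H10 is bonded to O9 and the former H6 is bonded to O5. Two bonds form, O9-H10 and H6-O5, and two break, N6-H6 and N10-H10. The drawing leaves two things open: how high the saddle point lies, and where the two protons sit there.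

A forecast has to answer both from the structures alone. The forecaster reasoned that nothing would stabilise the separated charges of the adduct. It argued that neutralising them would supply a large driving force, so the barrier should be low. It expected zero-point loss in the stretched bonds to reduce the barrier further in free energy. As for the protons, the forecaster reasoned that O9 would be the strongest base present. It expected H10 to lie largely on O9 at the saddle. It pictured the remaining ring as basic enough at O5 to pull H6 from N6. It thought H6 would be the proton in flight at the saddle point, closer to N6 or near the midpoint.

What does the calculation say, and on what footing? The neural network potential OrbMol v2 produced both geometries and energies. Values are gas-phase free energy (low modes treated after Grimme, 298 K, 1 atm), counted from the path's first minimum, unless noted; at the start of the path the molecules lie together as one complex. Across the whole step the calculation arrives at a reaction energy that comes to -3.3 kcal/mol from the first minimum to the last, with the products still together as one complex. How high is the saddle point? This step has a barrier of 2.4 kcal/mol. The blind forecast of 2.5 kcal/mol for the barrier turned out 0.1 kcal/mol too high. The path began from one starting conformer.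

Now the protons. What are the lengths on the two sides? The reactant has N6-H6 measuring 1.05 Å at the path's start and N10-H10 at 1.05 Å at the reactant end of the path. The product has O9-H10 of length 0.99 Å at the end of the path and H6-O5 at 1.00 Å at the product end of the path.

What of the two bonds that break? N10-H10 in the transition structure, 1.29 Å, is longer than N6-H6, 1.20 Å. Length is one measure, and bond order is another. The bond orders are of Wiberg's kind, by GFN2-xTB. The two breaking bonds show N6-H6 with a bond order of 0.54 at the saddle and N10-H10 with a bond order of 0.42, and the carbon-oxygen bond of the pyridone shows O5-C1 with a bond order of 1.30.

The remaining question concerns the two bonds that form. On O9 the calculation yields O9-H10 with a bond order of 0.44 and O9-H10 at 1.20 Å at the saddle point. The forecast of 1.08 Å for O9-H10 proved 0.12 Å too short. On O5 it shows H6-O5 with a bond order of 0.34 and H6-O5 at 1.31 Å at the transition state. The guess of 1.35 Å for H6-O5 turned out 0.04 Å too long. The potential aims to copy ωB97M-V in def2-TZVPD. One shift fitted to DFT on related steps lowered the energy of the saddle point by three tenths of a kcal/mol.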